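Start with what the forecaster could see, and what stayed hidden. It had the two drawn molecules, the product, the list of bonds that change, and the method to be used. It had no energy, no distance and no bond order from the calculation. Here is the reaction with its labels: `[CH:2]#[N+:1][O-:8].COC[C:4](C(=O)OC)=[CH2:6]>>COC[C@@:4]1(C(=O)OC)[O:8][N:1]=[CH:2][CH2:6]1`. To fix the names, partner A is `[CH:2]#[N+:1][O-:8]`, which bears N1, C2 and O8, and partner B is `[CH2:6]=[C:4](COC)C(=O)OC`, which bears C4 and C6. Read the drawing with me. C2-C6 forms and O8-C4 forms, and the product is a ring of five atoms. C6 is a methylene end. C4 bears the ester group and the methoxymethyl group.

How did the forecast go from there to its guesses? The forecaster reasoned that the carbon end of the three-atom unit would pair with the open methylene end. It expected the forming carbon-carbon bond to stand at the usual distance for a cycloaddition of this kind. It expected the oxygen-carbon bond to trail at a longer distance, because the two groups on that alkene carbon should repel the incoming oxygen. The forecaster thought that the negative charge on the oxygen would be best engaged late. On the barrier, the forecaster judged both partners to be reactive, so the electronic part of the climb should be small. It expected the cost of bringing two molecules together to supply the rest of the free-energy barrier. The forecaster reasoned that both new bonds would still be long and the ring unfinished at the saddle point, so the transition state should lie early.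

Now to the optimised saddle point, where the reacting atoms form a ring of five atoms. Where does the carbon-carbon contact stand? The optimised structure has a C2-C6 distance of 2.17 Å at the transition state, against a C2-C6 distance of 1.50 Å at the product end of the path. On that contact, the blind forecast of 2.18 Å for C2-C6 at the transition state came out 0.01 Å too long, which counts as a hit. And the oxygen end? There the geometry shows an O8-C4 distance of 2.47 Å, and the same pair of atoms ends at an O8-C4 distance of 1.46 Å at the product end of the path. The blind forecast of 2.50 Å for O8-C4 at the transition state came out 0.03 Å too long, which counts as a hit.

How far have the bonds come in terms of bond order? A word on definitions: bond orders are Wiberg bond orders in the IAO basis and charges are IAO charges, at B3LYP-D3(BJ)/def2-SVP. In these terms C2-C6 has covered 31% of the way to its product bond order at the transition state, and O8-C4 has covered 17% of the way to its product bond order. As for the pair, the two forming bonds have made 24% of their change in bond order on average. Regarding the position of the saddle point on the path, the blind forecast that the transition state would be early holds: the saddle point is early.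

What does it cost to get there? You need the convention before any energy: unless something else is named, an energy here is a free energy (harmonic, 1 M) at ωB97X-D/def2-TZVP on geometries from B3LYP-D3(BJ)/def2-SVP in the gas phase, and a barrier is counted from the separated molecules. Looking at each molecule in turn, the electronic distortion energy of partner A at B3LYP-D3(BJ)/def2-SVP in the gas phase, 14.5 kcal/mol, is larger than that of partner B, 6.0 kcal/mol. Set against this stands an electronic interaction energy of -13.3 kcal/mol between the two distorted partners at the transition state at B3LYP-D3(BJ)/def2-SVP in the gas phase. The electronic result is a barrier of 7.3 kcal/mol in electronic energy above the separated molecules at B3LYP-D3(BJ)/def2-SVP in the gas phase. The calculation then arrives at a barrier of 24.5 kcal/mol in free energy (harmonic, 1 M) above the separated molecules at ωB97X-D/def2-TZVP//B3LYP-D3(BJ)/def2-SVP in the gas phase. For this height, the blind forecast of 22.0 kcal/mol for the barrier in free energy (harmonic, 1 M) above the separated molecules at ωB97X-D/def2-TZVP//B3LYP-D3(BJ)/def2-SVP in the gas phase came out 2.5 kcal/mol too low.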